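The drawn reaction `CC/[CH:3]=[N+:5](/C)[O-:6].COC(=O)[C:8]#[C:9]C(F)(F)F>>CC[C@@H:3]1[N:5](C)[O:6][C:9](C(F)(F)F)=[C:8]1C(=O)OC` places an ethyl group and one hydrogen on C3 of the nitrone, a methyl group on N5 and the formal negative charge on O6. C3 and N5 share a double bond, N5 bears the formal positive charge, and N5-O6 is a single bond as drawn on both sides. The alkyne carries two different groups on its triple bond: an ester group on C8 and a trifluoromethyl group on C9. The chain C3, N5, O6 has two ends, C3 and O6, and the triple bond has two carbons, C8 and C9, so two ways of joining the molecules can be drawn. The product as drawn records one of them: C3 is joined to the ester-bearing C8, and O6 to the trifluoromethyl-bearing C9. Two bonds form, C3-C8 and O6-C9. C3-N5 drops to a single bond, and C8-C9 drops to a double bond. The product has no formal charge on N5 or O6. Its ring runs C3, N5, O6, C9, C8 and back to C3, five atoms in all. The ester group stays on C8 and the trifluoromethyl group on C9, both now on a ring double bond, while C3, with its ethyl group and hydrogen, is a saturated ring carbon drawn with one defined configuration. All these changes belong to the same step, and at its saddle point the reacting atoms form a ring of five atoms. How high is the barrier of this step? Energies are electronic, at B3LYP-D3(BJ)/def2-SVP; the barrier is counted from the complex of the two partners; each number in a solvent rests on single points at the gas-phase geometries and is set against the gas phase; 0.5 kcal/mol or less counts as about the same. The calculation finds a barrier of 9.0 kcal/mol in the gas phase for this ring closure. The conductor-like model lowers the barrier by 0.5 kcal/mol in acetonitrile and lowers it by 0.3 kcal/mol in toluene: both count as about the same as in the gas phase. SMD lowers the barrier by 0.8 kcal/mol in acetonitrile and lowers it by 0.4 kcal/mol in toluene: the second counts as about the same as in the gas phase. Which of the two continuum models is used, the conductor-like one or SMD, moves the barrier by no more than 0.5 kcal/mol for either solvent. By charge is meant the IAO charge. The labelled atoms are C3, N5 and O6 of the nitrone and C8 and C9 of the alkyne; at them C3-C8 and O6-C9 form, C3-N5 drops to a single bond and C8-C9 drops to a double bond. The labelled atoms bear 0.22 e less charge, whatever its sign, at the transition state than at the reactant end of the path. Of every 100 steps computed alike whose labelled atoms bear over 0.10 e less charge, signs aside, at the transition state, acetonitrile in the conductor-like model lowers the barrier in 31, leaves it about the same in 37 and raises it in 32: this step is one of the 37 with about the same barrier; in SMD acetonitrile lowers this step's barrier.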